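`F[C:4](=[CH2:3])[CH:5]=[O:8].C1C[CH:2]=[CH:9]O1`

Student: If I quote a barrier for this cycloaddition, how much does the number depend on the level I name with it?

Start with the ring of atoms in which the bonds change: C3, C4, C5, O8, C2 and C9 form a ring of six atoms at the saddle point, and its shape is endo. One partner is `F[C:4](=[CH2:3])[CH:5]=[O:8]`, where C3 is a methylene end, C4 carries the fluorine and C5 is the aldehyde carbon bonded to O8. The other partner is `C1C[CH:2]=[CH:9]O1`, a five-membered ring in which C9 is bonded to the ring oxygen and C2 is its neighbour across the double bond. In the product `F[C:4]1=[CH:5][O:8][C@@H:2]2CCO[C@@H:9]2[CH2:3]1` two bonds are new. C3-C9 forms, and O8-C2 forms. Around them the drawn bonds shift by one place. C3-C4 drops to a single bond, C5-O8 drops to a single bond and C9-C2 drops to a single bond, while C4-C5 rises to a double bond.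

The structures say which bonds change. They leave open how high the saddle point lies and what each other level gives for it.

A convention comes before any energy: what follows is electronic energy at B3LYP-D3(BJ)/def2-SVP in the gas phase wherever nothing else is named, with each barrier counted from the separated molecules. The saddle point and the minima on both sides were optimised at that level, and every other level is a single point on those structures.

For the geometry's own level the calculation finds a barrier of 19.8 kcal/mol in electronic energy above the separated molecules at B3LYP-D3(BJ)/def2-SVP in the gas phase. The step ends with a reaction energy in electronic energy between the separate, relaxed molecules of the two sides at B3LYP-D3(BJ)/def2-SVP in the gas phase that comes to -29.6 kcal/mol.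

What does the other basis set give with everything else kept? The answer is a barrier of 19.2 kcal/mol in electronic energy above the separated molecules at B3LYP-D3(BJ)/6-31G(d)//B3LYP-D3(BJ)/def2-SVP in the gas phase. As for the shift, going from B3LYP-D3(BJ)/def2-SVP to B3LYP-D3(BJ)/6-31G(d)//B3LYP-D3(BJ)/def2-SVP, in electronic energy in the gas phase, moves the barrier, counted from the separated molecules, by 0.6 kcal/mol, which counts as about the same.

Next in the same family of names comes a barrier of 26.8 kcal/mol in electronic energy above the separated molecules at B3LYP/6-31G(d)//B3LYP-D3(BJ)/def2-SVP in the gas phase. Here going from B3LYP-D3(BJ)/def2-SVP to B3LYP/6-31G(d)//B3LYP-D3(BJ)/def2-SVP, in electronic energy in the gas phase, raises the barrier, counted from the separated molecules, by 7.0 kcal/mol.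

Now to the levels with other names. One of them yields a barrier of 18.4 kcal/mol in electronic energy above the separated molecules at PBE0-D3(BJ)/def2-SVP//B3LYP-D3(BJ)/def2-SVP in the gas phase, and going from B3LYP-D3(BJ)/def2-SVP to PBE0-D3(BJ)/def2-SVP//B3LYP-D3(BJ)/def2-SVP, in electronic energy in the gas phase, lowers the barrier, counted from the separated molecules, by 1.4 kcal/mol.

Another has a barrier of 25.5 kcal/mol in electronic energy above the separated molecules at M06-2X/6-311+G(d,p)//B3LYP-D3(BJ)/def2-SVP in the gas phase. Against the geometry's own level, going from B3LYP-D3(BJ)/def2-SVP to M06-2X/6-311+G(d,p)//B3LYP-D3(BJ)/def2-SVP, in electronic energy in the gas phase, raises the barrier, counted from the separated molecules, by 5.8 kcal/mol.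

The remaining one returns a barrier of 26.7 kcal/mol in electronic energy above the separated molecules at ωB97X-D/6-311+G(d,p)//B3LYP-D3(BJ)/def2-SVP in the gas phase. For your quotation, note that going from B3LYP-D3(BJ)/def2-SVP to ωB97X-D/6-311+G(d,p)//B3LYP-D3(BJ)/def2-SVP, in electronic energy in the gas phase, raises the barrier, counted from the separated molecules, by 6.9 kcal/mol.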